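Read off the drawing, `CCC(=O)[C:12]1=[CH:13][CH2:4][CH2:6][CH:8]=[C:10]1C.[CH:11]#[CH:1]>>CCC(=O)[c:12]1[cH:13][cH:4][cH:6][cH:8][c:10]1C.[CH2:11]=[CH2:1]`: C4 and C6 are neighbouring ring methylene carbons, C4 carrying H4 and C6 carrying H6 as the named hydrogens, and each has a ring alkene carbon next to it, C13 beside C4 and C8 beside C6. The step drawn here, read from left to right, is a transfer of two hydrogens from a cyclohexadiene to an alkyne, drawn as one step. The ring of `CCC(=O)[C:12]1=[CH:13][CH2:4][CH2:6][CH:8]=[C:10]1C` has six carbons, with double bonds between C12 and C13 and between C8 and C10, and C12 is bonded directly to C10. C12 carries a propanoyl group and C10 a methyl group. The partner, `[CH:11]#[CH:1]`, is ethyne: C11 and C1 are joined by a triple bond and each bears one hydrogen. Note to self on the bookkeeping: two bonds break, H4-C4 and C6-H6, and two form, H4-C11 and H6-C1. C11-C1 goes from a triple bond to a double bond. New in `CCC(=O)[c:12]1[cH:13][cH:4][cH:6][cH:8][c:10]1C` is the benzene ring, with C4 and C6 each bearing one hydrogen. The other product, `[CH2:11]=[CH2:1]`, is ethene, with the former H4 now on C11 and the former H6 on C1.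

Gas phase, electronic energies, barriers from the separated molecules; the geometries come from B3LYP-D3(BJ)/def2-SVP. This step's barrier is 29.1 kcal/mol at B3LYP/def2-SVP and 24.2 kcal/mol at B3LYP-D3(BJ)/def2-SVP: it moves by -4.9 kcal/mol. The moves of 46 steps computed alike in its class have the median -5.3 kcal/mol; eight of ten moves range from -6.9 kcal/mol to -4.4 kcal/mol: this step lies inside that span. On a next step computed alike the B3LYP/def2-SVP barrier and the class's median together estimate the barrier that B3LYP-D3(BJ)/def2-SVP would give, allowance 1.6 kcal/mol: of the steps counted, eight of ten or more bear that out. If nothing is added, this step's barrier at B3LYP/def2-SVP is 4.9 kcal/mol off the one at B3LYP-D3(BJ)/def2-SVP; after the median is added the sum, 23.8 kcal/mol, stands 0.4 kcal/mol away, within the allowance. The 46 steps counted do not include this step. This step's barrier is better taken from ωB97M-V/def2-TZVP, which on the same geometries gives 35.2 kcal/mol.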